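`C[N+:2]([B-:7](F)(F)[CH2:9][C:5](C#N)=[CH2:1])=[CH2:8]>>C[N:2]([B:7](F)F)[CH2:8][CH2:1][C:5](C#N)=[CH2:9]`

`C[N+:2]([B-:7](F)(F)[CH2:9][C:5](c1cccc(C#N)c1)=[CH2:1])=[CH2:8]>>C[N:2]([B:7](F)F)[CH2:8][CH2:1][C:5](c1cccc(C#N)c1)=[CH2:9]`

As drawn, from left to right, either reaction is a transfer of the allyl group from boron to the imine carbon within the adduct of an allylborane with an imine, over a ring of six, giving an aminoborane.

The two structures differ in one group, the one on C5: the cyano member carries a cyano group there, attached through its carbon, and the 3-cyanophenyl member carries a benzene ring, attached through a ring carbon and bearing a cyano group at its position three. The rest of each reactant is the same. B7 bears two fluorine atoms and a formal negative charge and is bonded to N2. N2 bears a methyl group and a formal positive charge and is double-bonded to the methylene carbon C8. B7 also holds the methylene carbon C9, which is joined to C5, and C5 is double-bonded to the terminal methylene carbon C1. In the same step, C1-C8 forms and C9-B7 breaks. C5-C9 rises to a double bond, while C1-C5 and N2-C8 each drop to a single bond. C5 is an end of neither the bond that forms nor the bond that breaks; it stands next to C1 and next to C9, one atom from each of those reacting centres. In each product, N2 is neutral and bonded to the methyl group, B7 and C8, and B7 is neutral and bears the two fluorine atoms. C8 is linked through C1 to C5, which bears the varied group and the terminal methylene carbon C9.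

The geometries come from B3LYP-D3(BJ)/def2-SVP for both kinds of energy, the harmonic frequencies from the same level; which barrier is the lower is said only for gaps over 1.0 kcal/mol; every barrier below is computed at B3LYP-D3(BJ)/def2-SVP in the gas phase; for either member a barrier is the height above the reactant at its lowest located minimum; the free energies are for 298.15 K, each molecule taken as an ideal gas at 1 atm. The cyano member's barrier stands at 10.4 kcal/mol and the 3-cyanophenyl member's at 4.7 kcal/mol in electronic energy: the 3-cyanophenyl member has the lower barrier, by 5.7 kcal/mol. In free energy the calculation gives 12.1 kcal/mol for the cyano member and 6.4 kcal/mol for the 3-cyanophenyl member: the two lie 5.7 kcal/mol apart, and the 3-cyanophenyl member has the lower barrier. The change from electronic energy to free energy moves the cyano member's barrier by +1.7 kcal/mol and the 3-cyanophenyl member's by +1.7 kcal/mol: taken as the 3-cyanophenyl member's barrier less the cyano member's, the gap is -5.7 kcal/mol before the change and after, the same to the tenth. With 182 pairs of 134 reactions of this class counted, the median size of a barrier's move is 1.6 kcal/mol, that of a gap's move 0.3 kcal/mol; 0.6 kcal/mol or less is the move of eight gaps in ten; of the 117 pairs with a called gap in electronic energy the order is the same in free energy for 106, the other way round for none and too close to call for 11; this pair is among those counted. Should a further pair of this class come up, what the gap is in electronic energy serves as the estimate in free energy, and eight of ten stay within 0.6 kcal/mol of that; a single barrier is another matter: its median move, 1.6 kcal/mol, is at least twice the gap's, 0.3 kcal/mol; these numbers are on the change of the kind of energy alone, not on how true the harmonic treatment is. This pair's own move of the gap, 0.0 kcal/mol, lies within the 0.6 kcal/mol that covers eight cases of ten; and the order stands: the lower barrier is the 3-cyanophenyl member's in electronic energy and in free energy.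

How often such an estimate holds was counted on some computed cases of the class; for further cases it may hold less often.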